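`C[C:5](C)=[S+:7][O-:2].C[C:6]#[C:3]c1ncco1`

Two methyl groups sit on C5 of the sulfine, a methyl group sits on C6 of the alkyne, and an oxazole ring, joined through the carbon between its nitrogen and oxygen, sits on C3: `C[C:5](C)=[S+:7][O-:2].C[C:6]#[C:3]c1ncco1>>C[C:5]1(C)[S:7][O:2][C:3](c2ncco2)=[C:6]1C`. As drawn, from left to right, this step is a 1,3-dipolar cycloaddition of a sulfine (a thiocarbonyl oxide) to an alkyne. In the sulfine `C[C:5](C)=[S+:7][O-:2]`, C5 is doubly bonded to S7, which carries a positive formal charge, and S7 is singly bonded to O2, which carries a negative one. In the alkyne `C[C:6]#[C:3]c1ncco1`, a triple bond joins C6 and C3. Two bonds form between the partners: C5-C6 and O2-C3. C5-S7 drops to a single bond, and C6-C3 is a double bond in the product `C[C:6]1=[C:3](c2ncco2)[O:2][S:7][C:5]1(C)C`. The product holds a new five-membered ring made up of C5, S7, O2, C3 and C6, and it carries no formal charges. In this ring, C5 bears its two methyl groups, C6 its methyl group, and C3 the oxazole ring. Barriers from the complex of the two partners, in electronic energy, in the gas phase, on geometries optimised at B3LYP-D3(BJ)/def2-SVP. This step's barrier is 27.1 kcal/mol at B3LYP/def2-SVP and 25.2 kcal/mol at B3LYP-D3(BJ)/def2-SVP: it moves by -1.9 kcal/mol. The 50 steps of its class computed alike show -2.9 kcal/mol in the median for that change, eight of ten between -4.0 kcal/mol and -1.4 kcal/mol: this step lies inside that span. Take the barrier at B3LYP/def2-SVP of a next step computed alike and add the median of its class; the barrier at B3LYP-D3(BJ)/def2-SVP should lie within 1.5 kcal/mol of that: the sum lay that near in eight of ten or more of the steps counted. If nothing is added, this step's barrier at B3LYP/def2-SVP is 1.9 kcal/mol off the one at B3LYP-D3(BJ)/def2-SVP; with the median added the sum reads 24.2 kcal/mol and misses by 1.0 kcal/mol: within the allowance. This step belongs to the 50 steps counted.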